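The step as drawn is `C[C:1]1=[N+:6]([O-:8])CCC1.C[C:4]([N+](=O)[O-])=[CH2:5]>>C[C@:1]12CCC[N:6]1[O:8][CH2:5][C@:4]2(C)[N+](=O)[O-]`. C1 carries a methyl group and is double-bonded to N6, and N6 carries O8 with its negative charge. C4 carries a methyl group and a nitro group, and its partner C5 is a plain methylene end. The first molecule already holds a five-membered ring. Two bonds form, C1-C4 and O8-C5. C1-N6 drops to a single bond, and C4-C5 drops to a single bond.

The step drawn here, read from left to right, is a 1,3-dipolar cycloaddition of a nitrone to an alkene.

The forecaster reasoned that the nitro group would draw electrons out of the alkene and lower the barrier. It reasoned that C1 and C4 would both end up fully substituted, and that this would raise the barrier again. The forecaster concluded that the barrier would sit between these two pulls. The forecaster expected energy to be released since two pi bonds would be traded for two sigma bonds. It thought the new ring and the two fully substituted carbons would take back part of that energy.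

Now the energies. The setting, unless another is named: electronic energy, ωB97M-V/def2-TZVP//B3LYP-D3(BJ)/def2-SVP, the gas phase, with a barrier measured from the separated molecules. The path computed for this step runs through the exo saddle point, though the endo one is lower in energy.

The calculation arrives at a barrier that comes to 7.3 kcal/mol in electronic energy above the separated molecules at ωB97M-V/def2-TZVP//B3LYP-D3(BJ)/def2-SVP in the gas phase. The blind forecast of 17.0 kcal/mol for the barrier in electronic energy above the separated molecules at ωB97M-V/def2-TZVP//B3LYP-D3(BJ)/def2-SVP in the gas phase lies 9.7 kcal/mol over the calculated value.

That same saddle point can be priced in other kinds of energy. The first rung of the ladder is a barrier that comes to 9.3 kcal/mol in electronic energy with zero-point energy above the separated molecules at ωB97M-V/def2-TZVP//B3LYP-D3(BJ)/def2-SVP in the gas phase. Next comes a barrier that comes to 8.4 kcal/mol in enthalpy above the separated molecules at ωB97M-V/def2-TZVP//B3LYP-D3(BJ)/def2-SVP in the gas phase. The free-energy count opens with a barrier that comes to 23.0 kcal/mol in free energy (harmonic, 1 atm) above the separated molecules at ωB97M-V/def2-TZVP//B3LYP-D3(BJ)/def2-SVP in the gas phase. Treating the low modes separately, the calculation has a barrier that comes to 23.4 kcal/mol in free energy (low modes after Grimme, 1 atm) above the separated molecules at ωB97M-V/def2-TZVP//B3LYP-D3(BJ)/def2-SVP in the gas phase.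

The standard state of a free energy for dissolved molecules is the fixed concentration at which every species is taken to stand. On that footing the harmonic count comes to a barrier that comes to 21.1 kcal/mol in free energy (harmonic, 1 M) above the separated molecules at ωB97M-V/def2-TZVP//B3LYP-D3(BJ)/def2-SVP in the gas phase. Its counterpart for the low modes is a barrier that comes to 21.5 kcal/mol in free energy (low modes after Grimme, 1 M) above the separated molecules at ωB97M-V/def2-TZVP//B3LYP-D3(BJ)/def2-SVP in the gas phase.

So far each count began at the separated molecules. The two molecules can also settle into a complex, and that gives a second starting point. From there the same saddle point stands at a barrier that comes to 15.5 kcal/mol in electronic energy above the complex of the two partners at ωB97M-V/def2-TZVP//B3LYP-D3(BJ)/def2-SVP in the gas phase. Its free-energy partner is a barrier that comes to 18.2 kcal/mol in free energy (harmonic, 1 M) above the complex of the two partners at ωB97M-V/def2-TZVP//B3LYP-D3(BJ)/def2-SVP in the gas phase.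

Now to where the step leads. The path shows a reaction energy of -7.3 kcal/mol in electronic energy between the minima at the two ends of the path at B3LYP-D3(BJ)/def2-SVP in the gas phase. The calculation adds a reaction energy of -16.9 kcal/mol in electronic energy between the minima at the two ends of the path at ωB97M-V/def2-TZVP//B3LYP-D3(BJ)/def2-SVP in the gas phase. The two sides show a reaction energy of -27.0 kcal/mol in electronic energy between the separate, relaxed molecules of the two sides at ωB97M-V/def2-TZVP//B3LYP-D3(BJ)/def2-SVP in the gas phase. The blind forecast of -23.0 kcal/mol for the reaction energy in electronic energy between the separate, relaxed molecules of the two sides at ωB97M-V/def2-TZVP//B3LYP-D3(BJ)/def2-SVP in the gas phase lies 4.0 kcal/mol over the calculated value.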